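On seeing the structures, the forecaster thought at once that the aldehyde group should activate the alkene. The drawing in question is `CC[N+:7](=[CH2:3])[O-:2].O=C[CH:6]=[CH2:1]>>CC[N:7]1[CH2:3][CH2:1][C@@H:6](C=O)[O:2]1`. As drawn, from left to right, this step is a 1,3-dipolar cycloaddition of a nitrone to an alkene. Partner A is `[CH2:3]=[N+:7]([O-:2])CC`, which bears O2, C3 and N7, and partner B is `[CH2:1]=[CH:6]C=O`, which bears C1 and C6.

Reading the drawing slowly: in partner A, N7 carries the ethyl group and is bonded to both C3 and O2, with the formal plus charge on N7 and the formal minus charge on O2. In partner B, C1 is a methylene end joined by a double bond to C6, and C6 bears the formyl group. The product ring runs N7, C3, C1, C6, O2 and back to N7, a ring of five atoms. Two bonds close this ring, C3-C1 and O2-C6. C3-N7 and C1-C6 each drop to a single bond. The formyl group stays on C6, and the ethyl group stays on N7.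

Now the forecaster's reasoning, for the record. The forecaster pictured the filled orbital of the dipole pushing into the empty orbital of the alkene as the main interaction. That push should ease the barrier. The forecaster argued against this that a nitrone is a fairly stabilized dipole. It also reasoned that both partners must twist out of planarity. From these opposing pulls it guessed a figure for the barrier.

On geometry, the forecaster reasoned that C3-C1 should form ahead of O2-C6. It argued that the carbon end should carry the main charge-transfer interaction. It also expected O2-C6 to stay longer because O2 bonds to the carbon bearing the formyl group. It guessed a value for each of the two distances. The forecaster judged that both would still be far from their final lengths. It pictured the alkene as only partly pyramidalized. It concluded that the transition state would be central.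

On to the calculation, one item at a time. Energies are given in electronic energy at ωB97M-V/def2-TZVP//B3LYP-D3(BJ)/def2-SVP in the gas phase and a barrier is counted from the separated molecules, unless something else is named. The path runs in one stage, and the saddle point carries a single imaginary frequency of 389i cm-1. The optimised transition state is endo with respect to the formyl group and s-cis, and its reacting atoms form a ring of five atoms.

Energies next. The balance of the whole step is a reaction energy of -32.3 kcal/mol in electronic energy between the separate, relaxed molecules of the two sides at ωB97M-V/def2-TZVP//B3LYP-D3(BJ)/def2-SVP in the gas phase. The climb comes out as a barrier of 7.1 kcal/mol in electronic energy above the separated molecules at ωB97M-V/def2-TZVP//B3LYP-D3(BJ)/def2-SVP in the gas phase. The blind forecast of 12.5 kcal/mol for the barrier in electronic energy above the separated molecules at ωB97M-V/def2-TZVP//B3LYP-D3(BJ)/def2-SVP in the gas phase turned out 5.4 kcal/mol too high.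

Then the distances, the carbon-carbon contact to begin with. The saddle point has a C3-C1 distance of 2.03 Å at the transition state. The forecast of 2.20 Å for C3-C1 turned out 0.17 Å too long. Compare a C3-C1 distance of 1.54 Å at the product end of the path.

The carbon-oxygen contact is next, and the optimised structure has an O2-C6 distance of 2.39 Å at the transition state. The forecast of 2.35 Å for O2-C6 turned out 0.04 Å too short, which counts as a hit. The bond it becomes shows an O2-C6 distance of 1.44 Å at the product end of the path.

Last question: the look of the transition state. By bond order is meant the Wiberg bond order in the IAO basis, by charge the IAO charge, at B3LYP-D3(BJ)/def2-SVP. The two new bonds stand at C3-C1 with a bond order of 0.48 at the transition state and O2-C6 with a bond order of 0.21. Alongside them come C3-N7 with a bond order of 1.32, C1-C6 with a bond order of 1.46 and N7-O2 with a bond order of 1.32. The motion over the saddle point is worth a note as well: C3-C1 makes up 91% of the stretching of the two forming bonds in the imaginary mode, and O2-C6 makes up 9% of the stretching of the two forming bonds in the imaginary mode. Put on a scale from reactant to product, C3-C1 stands at 47% of its change in bond order at the transition state, and O2-C6 stands at 21% of its change in bond order. The two forming bonds have made 34% of their change in bond order on average. The blind forecast that the transition state would be central does not hold: this is an early transition state.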